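Two bonds have to be made in `COC(=O)C[N+:7](=[CH2:4])[O-:3].C1CC1[N:8]=[CH2:2]>>COC(=O)C[N:7]1[CH2:4][CH2:2][N:8](C2CC2)[O:3]1`: C4-C2 and O3-N8. No bond is drawn as broken. C4-N7 drops to a single bond, and C2-N8 drops to a single bond. The product holds a five-membered ring of N7, C4, C2, N8 and O3. The step drawn here, read from left to right, is a 1,3-dipolar cycloaddition of a nitrone to an imine. This way round is one of two ways in which these two partners could add; calculation alone does not settle which way such partners take in an experiment. Partner A is `[CH2:4]=[N+:7]([O-:3])CC(=O)OC`, which bears O3, C4 and N7, and partner B is `[CH2:2]=[N:8]C1CC1`, which bears C2 and N8. Partner A carries the ester group on the carbon joined to N7, with the formal positive charge on N7 and the formal negative charge on O3. Partner B carries the cyclopropyl group on N8. C4 and C2 are both methylene ends.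

Several matters are open from the drawing alone. Do the new bonds arise in a single passage, or does an intermediate lie between? How long are they at the transition state? The reacting atoms there form a ring of five atoms, in the endo arrangement. The optimised structure has 1.88 Å for C4-C2 and 2.27 Å for O3-N8 at the transition state. At the other end stand C4-C2 measuring 1.55 Å at the product end of the path and O3-N8 measuring 1.47 Å.

By bond order is meant the Wiberg bond order in the IAO basis, by charge the IAO charge, at B3LYP-D3(BJ)/def2-SVP. Which of the two new bonds has come further? The transition state shows C4-C2 with a bond order of 0.58 at the transition state and O3-N8 with a bond order of 0.31. C4-C2 has covered 59% of the way to its product bond order, and O3-N8 has covered 34% of the way to its product bond order. Along the path O3-N8 lags behind C4-C2. The bonds of the old framework appear there as C4-N7 with a bond order of 1.24 at the transition state, C2-N8 with a bond order of 1.42 and N7-O3 with a bond order of 1.28. Where does this point lie between the two ends? On average the two forming bonds stand at 47% of their change in bond order, and the transition state is central. As for the intermediate, the path runs in one stage.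

The level is PBE0-D3(BJ)/def2-SVP//B3LYP-D3(BJ)/def2-SVP in the gas phase, the energies are given in electronic energy and a barrier is counted from the complex of the two partners, unless something else is named. Which pair of frontier orbitals lies closer in energy? In the calculation, the gap from the HOMO of partner A to the LUMO of partner B at B3LYP-D3(BJ)/def2-SVP, 5.8 eV, is smaller than the gap from the HOMO of partner B to the LUMO of partner A at B3LYP-D3(BJ)/def2-SVP, 6.3 eV. What happens to the charge on the oxygen end of partner A? O3 carries -0.51 e on O3 at the reactant end of the path and then -0.39 e on O3 at the transition state.

What does it cost to bend each partner into its shape at the saddle point? Here the electronic distortion energy of partner B at B3LYP-D3(BJ)/def2-SVP in the gas phase, 13.5 kcal/mol, is smaller than that of partner A, 19.9 kcal/mol. Set beside these costs is an electronic interaction energy of -18.0 kcal/mol between the two distorted partners at the transition state at B3LYP-D3(BJ)/def2-SVP in the gas phase.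

How high, then, is the barrier? The computed path has a barrier of 25.0 kcal/mol above the complex of the two partners, in electronic energy at PBE0-D3(BJ)/def2-SVP//B3LYP-D3(BJ)/def2-SVP in the gas phase. And where does the step end? For the finish, the calculation has a 4.2 kcal/mol reaction energy between the minima at the two ends of the path, in electronic energy at PBE0-D3(BJ)/def2-SVP//B3LYP-D3(BJ)/def2-SVP in the gas phase.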